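Look at what sits on the reacting atoms in `C[C:2](=[CH2:7])[CH-:3][N+:8](c1ccc(Cl)cc1)=[CH2:4]>>C[C:2]1=[CH:3][N:8](c2ccc(Cl)cc2)[CH2:4][CH2:7]1`. C4 and C7 are both bare methylene ends, each carrying two hydrogens and nothing else. N8, the neighbour of C4, carries a phenyl ring with chlorine para to the nitrogen, and it bears the formal positive charge. C2, the neighbour of C7, carries a methyl group. Between C2 and N8 stands C3, with one hydrogen and the formal negative charge. The reactant is one open chain of five atoms, running C7, C2, C3, N8, C4, with a double bond at each end of the chain. In this step the two methylene ends meet and C4-C7 forms. N8-C4 drops to a single bond, C2-C7 drops to a single bond, and C3-C2 rises to a double bond. The product is a neutral molecule with a new five-membered ring that holds one nitrogen. In that ring, N8 has three single bonds and no formal charge, and C4 and C7 are joined methylene groups.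

Of this reaction's class 49 reactions are computed by us and summarised on a card (the numbers of one class's reactions, counted together); each is, as drawn, a 1,5-electrocyclisation of a C-vinyl azomethine ylide; they all start from an N-methyl azomethine ylide with a CH2 end and a 1-substituted vinyl group on its other carbon, or an azomethine ylide with a CH2 end and a prop-1-en-2-yl group on its other carbon and a carbon group on nitrogen. The level is ωB97M-V/def2-TZVP//B3LYP-D3(BJ)/def2-SVP in the gas phase, the energies are electronic, and a barrier counts from the minimum at the reactant end of the path. On the card the middle eight tenths of the barriers run from 7.5 kcal/mol to 10.5 kcal/mol, around a median of 8.8 kcal/mol. For a member left out, the estimate by the others' median lies 1.0 kcal/mol from its calculated barrier on the mean; it comes within two kcal/mol for 88% of the members. The other members' median gives this reaction 8.8 kcal/mol. The barrier that the calculation finds for this reaction is 8.1 kcal/mol. This reaction's barrier falls inside the span of eight of ten of the card's barriers. Estimate and calculation lie 0.7 kcal/mol apart, the estimate too high; on the mean the card errs by 1.0 kcal/mol, so this miss is the smaller. At the saddle point, in eight of ten of the card's reactions C4-C7 measures between 2.43 Å and 2.54 Å; the card's estimate is 2.50 Å, the calculated length 2.51 Å.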